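`CO[C:7](=[CH2:8])[O:3][CH2:9][C:4]#[C:5]C1CCCC1`

Look first at what sits on the reacting atoms. C7 carries a methoxy group, and it is tied to the methylene end C8 by a double bond and to O3 by a single bond. O3 leads on to the methylene carbon C9, and C9 to the alkyne carbon C4. The other alkyne carbon, C5, carries the cyclopentyl ring. Now write the step down: `CO[C:7](=[CH2:8])[O:3][CH2:9][C:4]#[C:5]C1CCCC1>>CO[C:7]([CH2:8][C:5](C1CCCC1)=[C:4]=[CH2:9])=[O:3]`.

As drawn, from left to right, this step is a propargyl Claisen-type [3,3]-sigmatropic rearrangement to an allene.

What has to change? C8-C5 forms and O3-C9 breaks. In the drawing, C7-O3 rises to a double bond and C8-C7 drops to a single bond. C9-C4 rises to a double bond, and C4-C5 drops to a double bond. The reacting atoms form a ring of six atoms at the transition state.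

What barrier should you look for from the structures alone? The forecaster reasoned that the methoxy group on C7 would make C8 nucleophilic and that this would lower the barrier. It argued that the alkyne would make the cyclic geometry harder to reach, and that this would partly offset the methoxy help.

And the energy of the whole step? The forecaster expected a strong drive from turning the ketene acetal into an ester carbonyl and from replacing a carbon-oxygen bond with a carbon-carbon bond. It reasoned that the allene would work against this drive. It concluded that the step would be clearly downhill but undramatic.

Now to the calculation. The level is ωB97M-V/def2-TZVP//B3LYP-D3(BJ)/def2-SVP in the gas phase, the energies are given in electronic energy and a barrier is counted from the reactant at its lowest located minimum, unless something else is named.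

How high is the climb? The calculation arrives at a barrier of 26.3 kcal/mol at ωB97M-V/def2-TZVP//B3LYP-D3(BJ)/def2-SVP in the gas phase, in electronic energy, above the reactant at its lowest located minimum. On that climb, the blind forecast of 28.0 kcal/mol for the barrier in electronic energy above the reactant at its lowest located minimum at ωB97M-V/def2-TZVP//B3LYP-D3(BJ)/def2-SVP in the gas phase turned out 1.7 kcal/mol too high, which counts as a hit.

What happens if you keep the geometries and change the method? Keeping the structures of the saddle point and of the minima on both sides as B3LYP-D3(BJ)/def2-SVP gave them, the barrier in electronic energy above the reactant at its lowest located minimum in the gas phase is 22.0 kcal/mol at B3LYP-D3(BJ)/def2-SVP, 26.2 kcal/mol at M06-2X/6-31G(d), 22.7 kcal/mol at PBE0-D3(BJ)/def2-TZVP and 26.3 kcal/mol at ωB97M-V/def2-TZVP. Take the shifts one at a time: going from B3LYP-D3(BJ)/def2-SVP to M06-2X/6-31G(d)//B3LYP-D3(BJ)/def2-SVP, in electronic energy in the gas phase, raises the barrier, counted from the reactant at its lowest located minimum, by 4.2 kcal/mol. Next, going from B3LYP-D3(BJ)/def2-SVP to PBE0-D3(BJ)/def2-TZVP//B3LYP-D3(BJ)/def2-SVP, in electronic energy in the gas phase, moves the barrier, counted from the reactant at its lowest located minimum, by 0.7 kcal/mol: the two values count as about the same.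

Where does the step lead? The calculation reaches a reaction energy of -37.0 kcal/mol at ωB97M-V/def2-TZVP//B3LYP-D3(BJ)/def2-SVP in the gas phase, in electronic energy, between the reactant and the product, each at its lowest located minimum. The blind forecast of -15.0 kcal/mol for the reaction energy in electronic energy between the reactant and the product, each at its lowest located minimum at ωB97M-V/def2-TZVP//B3LYP-D3(BJ)/def2-SVP in the gas phase turned out 22.0 kcal/mol too high. The path shows a reaction energy of -39.4 kcal/mol at ωB97M-V/def2-TZVP//B3LYP-D3(BJ)/def2-SVP in the gas phase, in electronic energy, between the minima at the two ends of the path. The geometry's method shows a reaction energy of -41.0 kcal/mol at B3LYP-D3(BJ)/def2-SVP in the gas phase, in electronic energy, between the minima at the two ends of the path.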